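The groups at the reacting atoms can be read off `C[Se@@:8](=[O:1])[C:3](C)(C)[CH2:7]C#N>>C[Se:8][OH:1].C[C:3](C)=[CH:7]C#N`: Se8 carries a methyl group and the doubly bonded oxygen O1, C3 carries two methyl groups, and C7 carries the cyano group. As drawn, from left to right, this step is a selenoxide syn elimination. In the reactant `C[Se@@:8](=[O:1])[C:3](C)(C)[CH2:7]C#N`, Se8 is bonded to C3, C3 is bonded to C7, and H7 is one of the two hydrogens on C7. H7 passes from C7 to O1: the H7-C7 bond breaks and the H7-O1 bond forms. The C3-Se8 bond breaks as well, Se8-O1 drops to a single bond, and C7-C3 rises to a double bond. Two molecules result. In `C[Se:8][OH:1]`, Se8 bears its methyl group and a hydroxyl group made up of O1 and the former H7. The alkene `C[C:3](C)=[CH:7]C#N` has two methyl groups on C3, and the cyano group and one hydrogen on C7. The structures are the gas-phase ones throughout, and a solvent model is laid on them in single-point calculations; every barrier here is an electronic energy at B3LYP-D3(BJ)/def2-SVP; the zero of every barrier is the reactant at its lowest located minimum. This step has a barrier of 11.9 kcal/mol in the gas phase and one of 12.3 kcal/mol in a conductor-like polarizable continuum model of toluene; that makes a shift of +0.4 kcal/mol. Across the 134 steps counted in this class, this change of medium moves the barrier by +1.1 kcal/mol in the median; +0.4 kcal/mol to +1.5 kcal/mol covers eight of ten steps; this step belongs to those counted and lies at the lower edge of that span. Where a further step of this class comes in, to get the barrier in the conductor-like model of toluene, add 1.1 kcal/mol to the one in the gas phase, plus or minus 0.7 kcal/mol, the farthest that the span runs from its median; no error of a continuum model is in that margin, only the spread of the shift; the margin of this class is larger than half of its median shift (0.7 kcal/mol against 1.1 kcal/mol): in eight of ten counted steps the barrier shifts the same way, by +0.4 kcal/mol at one end and +1.5 kcal/mol at the other. On the present step 11.9 kcal/mol plus 1.1 kcal/mol comes out at 13.0 kcal/mol; the barrier computed in the conductor-like model of toluene is 12.3 kcal/mol; the two lie 0.7 kcal/mol apart, inside the margin; with nothing added the gap would be 0.4 kcal/mol: on this step the rule does worse than leaving the barrier as it is.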